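Which bonds are new and which are gone when the two molecules of this step become one, and what sits at the reacting atoms? One molecule, `COC(=O)[N-:6][N+:9](C)=[CH2:2]`, has a methoxycarbonyl group on N6, which bears the formal negative charge, and a methyl group on N9, which bears the formal positive charge; C2 is a methylene end, joined to N9 by a double bond. The other molecule, `CC(=O)[C:1](C)=[CH2:5]`, has a methyl group and an acetyl group on C1, and C5 is a methylene end, joined to C1 by a double bond. The product side is the single molecule `COC(=O)[N:6]1[N:9](C)[CH2:2][C@:1](C)(C(C)=O)[CH2:5]1`. As drawn, from left to right, this step is a 1,3-dipolar cycloaddition of an azomethine imine to an alkene. Two bonds form. The new bond C2-C1 joins the methylene end of the dipole to the alkene carbon that bears the acetyl group. The new bond N6-C5 joins the nitrogen that bears the methoxycarbonyl group to the methylene end of the alkene. In the same step, C2-N9 drops to a single bond and C1-C5 drops to a single bond. The product carries no formal charges, and its ring has five members: two adjacent nitrogen atoms and three carbon atoms. C1 is drawn as a stereocentre with one configuration. Geometries, harmonic frequencies and energies are all computed at B3LYP-D3(BJ)/def2-SVP in the gas phase; a reaction energy here is the product side's energy less the reactant side's, taken between the separate, relaxed molecules of the two sides; throughout this class two molecules become one. A correction of +4.7 kcal/mol leads from this step's reaction energy of -47.1 kcal/mol in electronic energy to -42.4 kcal/mol with zero-point energy. The correction is a change in zero-point energy, the energy that every vibration keeps even at absolute zero: two molecules end as one, so free motion has turned into further vibrations, and the product side holds more zero-point energy. Leaving the class aside and counting all 22,029 computed steps in which two molecules become one, none larger than 28 non-hydrogen atoms, the corrections centre on a median of +4.5 kcal/mol, with four in five between +3.4 kcal/mol and +5.6 kcal/mol; so a step of no known class is estimated by its electronic reaction energy plus 4.5 kcal/mol, with 1.1 kcal/mol as the margin. That count is mostly of cycloadditions, though, and a whole class of any kind can lie outside its margin. Set apart as this class, 238 counted steps show a median correction of +4.7 kcal/mol, with +4.3 kcal/mol to +5.1 kcal/mol for four in five; the step told here stands inside that range. Knowing the class sharpens the estimate: add 4.7 kcal/mol to the electronic reaction energy of a further step to reach the one with zero-point energy, margin 0.4 kcal/mol, as far as that range reaches from the median; the two margins come from how far the corrections scatter; the error of the level itself is in neither. This step by the coarser rule: -42.6 kcal/mol, against -42.4 kcal/mol from the calculation, a gap of 0.2 kcal/mol, inside that rule's margin of 1.1 kcal/mol. With the class's median, -47.1 kcal/mol plus 4.7 kcal/mol, the estimate for this step, -42.4 kcal/mol, meets the computed value to the tenth; here the class's rule comes nearer.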